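I read `C/[N+:8]([O-:7])=[CH:3]/C#N.C/[CH:9]=[N:1]/c1ccccc1>>C[N:8]1[O:7][C@@H:9](C)[N:1](c2ccccc2)[C@H:3]1C#N` and name the bonds: C3-N1 and O7-C9 have to form. Nothing breaks outright as drawn. C3-N8 drops to a single bond. N1-C9 drops to a single bond. That settles the bookkeeping, and I move on to the atoms. On the left, N8 carries the positive charge and a methyl group, O7 carries the negative charge, and C3 carries the cyano group. In the partner, C9 carries a methyl group and N1 carries a phenyl ring. The atoms C3, N8, O7, C9 and N1 close into one ring of five atoms in the product. O7 now sits between N8 and C9, and N1 sits between C9 and C3.

The step drawn here, read from left to right, is a 1,3-dipolar cycloaddition of a nitrone to an imine.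

The transition state is the exo one. I have two questions now. How high is this saddle point? And is that height one number, or several, once I change the kind of energy?

I fix my convention first: the setting, unless another is named: electronic energy, ωB97M-V/def2-TZVP//B3LYP-D3(BJ)/def2-SVP, the gas phase, with a barrier measured from the separated molecules. In the calculation, the saddle point carries a 12.4 kcal/mol barrier at ωB97M-V/def2-TZVP//B3LYP-D3(BJ)/def2-SVP in the gas phase, in electronic energy, above the separated molecules.

I commit to that as my base and walk through the kinds of energy one at a time. Zero-point energy comes in first. The same saddle point now shows a 14.1 kcal/mol barrier at ωB97M-V/def2-TZVP//B3LYP-D3(BJ)/def2-SVP in the gas phase, in electronic energy with zero-point energy, above the separated molecules. Enthalpy is my next stop. Here I write down a 13.4 kcal/mol barrier at ωB97M-V/def2-TZVP//B3LYP-D3(BJ)/def2-SVP in the gas phase, in enthalpy, above the separated molecules. Then comes free energy, with every mode still harmonic. I note a 27.9 kcal/mol barrier at ωB97M-V/def2-TZVP//B3LYP-D3(BJ)/def2-SVP in the gas phase, in free energy (harmonic, 1 atm), above the separated molecules.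

The treatment after Grimme gives each vibration an entropy between that of a harmonic oscillator and that of a free rotor, and the softer the vibration, the closer to the rotor, while zero-point energy and enthalpy stay harmonic. With that treatment I have a 28.5 kcal/mol barrier at ωB97M-V/def2-TZVP//B3LYP-D3(BJ)/def2-SVP in the gas phase, in free energy (low modes after Grimme, 1 atm), above the separated molecules.

The last switch is the standard state. The harmonic modes give a 26.0 kcal/mol barrier at ωB97M-V/def2-TZVP//B3LYP-D3(BJ)/def2-SVP in the gas phase, in free energy (harmonic, 1 M), above the separated molecules. The low modes after Grimme give a 26.6 kcal/mol barrier at ωB97M-V/def2-TZVP//B3LYP-D3(BJ)/def2-SVP in the gas phase, in free energy (low modes after Grimme, 1 M), above the separated molecules.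

That finishes the saddle point, so I turn to the closed ring. Where does the step lead? The step shows a reaction energy of -8.5 kcal/mol at B3LYP-D3(BJ)/def2-SVP in the gas phase, in electronic energy, between the minima at the two ends of the path. The step has a reaction energy of -15.6 kcal/mol at ωB97M-V/def2-TZVP//B3LYP-D3(BJ)/def2-SVP in the gas phase, in electronic energy, between the minima at the two ends of the path.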